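The forecaster thought first of a ring closure: the four-carbon chain of the chlorinated diene would fold onto the double bond of the nitroalkene. The structures themselves show what has to happen. Partner A is `[CH2:8]=[CH:1][C:7](=[CH2:5])Cl`, which bears C1, C5, C7 and C8, and partner B is `[CH2:3]=[C:6](C)[N+](=O)[O-]`, which bears C3 and C6. The labelled reaction is `Cl[C:7]([CH:1]=[CH2:8])=[CH2:5].C[C:6]([N+](=O)[O-])=[CH2:3]>>C[C@:6]1([N+](=O)[O-])[CH2:5][C:7](Cl)=[CH:1][CH2:8][CH2:3]1`. Two new bonds are needed, C8-C3 and C5-C6, and the product `C[C@@:6]1([N+](=O)[O-])[CH2:3][CH2:8][CH:1]=[C:7](Cl)[CH2:5]1` is a six-membered ring. In that ring C6 carries both the methyl group and the nitro group, while C7 keeps its chlorine.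

The forecaster reasoned that the nitro group would pull electron density out of the alkene, mainly at the methylene carbon C3. It expected C8 to reach C3 readily, so that C8-C3 should already be short at the transition state. The forecaster argued that C6, which already bears two groups, would be kept at a greater distance, so that C5-C6 should still be long there. On the barrier, the forecaster reasoned that bringing two molecules into one would cost entropy. It also judged that an alkene whose nitro-bearing carbon must become quaternary would be a poor partner for a diene (probably a mistaken premise, since such a nitroalkene is an activated dienophile despite the crowding), so the barrier in free energy should not be small. Finally, the forecaster assumed a strongly exothermic reaction with long forming bonds, and it concluded that the transition state would look like the starting materials.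

Now to the calculation, beginning with geometry. The reacting atoms form a ring of six at an exo saddle point, and along the path the bonds change in one stage. On the side of the methylene carbon, the optimised structure has a C8-C3 distance of 2.12 Å at the transition state. The forecast of 2.15 Å for C8-C3 came out 0.03 Å too long, which counts as a hit. On the side of the quaternary carbon, the same structure shows a C5-C6 distance of 2.44 Å. For this second contact, the forecast of 2.55 Å for C5-C6 came out 0.11 Å too long, which counts as a hit. Both contacts end as ordinary single bonds in the ring, with a C8-C3 distance of 1.53 Å at the product end of the path and a C5-C6 distance of 1.53 Å.

How much bonding is there at these distances? A word on definitions is needed: the bond orders are of Wiberg's kind, in the IAO basis and the charges are IAO charges, at B3LYP-D3(BJ)/def2-SVP. By that count, C8-C3 has made 41% of its change in bond order at the transition state, and C5-C6 has made 25% of its change in bond order. The calculation also finds that on average the two forming bonds stand at 33% of their change in bond order. As to where the saddle point lies between the two ends, the blind forecast that the transition state would be early holds: this is an early transition state.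

Some electron flow between the two molecules goes with this: partner A has given up 0.10 e of charge at the transition state, and partner B has taken up 0.10 e of charge at the transition state.

That leaves the energies, and their convention comes before them: barriers are counted from the separated molecules; unless something else is named they are given in free energy (low modes after Grimme, 1 M), in the gas phase, at ωB97M-V/def2-TZVP//B3LYP-D3(BJ)/def2-SVP. The ring closure comes with a -32.7 kcal/mol reaction energy in free energy (low modes after Grimme, 1 M) between the separate, relaxed molecules of the two sides at ωB97M-V/def2-TZVP//B3LYP-D3(BJ)/def2-SVP in the gas phase. A breakdown of the climb is available in electronic energy: the 17.3 kcal/mol of electronic energy to distort partner A, the 11.7 kcal/mol of electronic energy to distort partner B and the electronic interaction energy of -18.5 kcal/mol between them add up to the barrier of 10.5 kcal/mol in electronic energy above the separated molecules at B3LYP-D3(BJ)/def2-SVP in the gas phase. The choice of functional matters for anyone who wants to use the number: with the saddle point and the minima on both sides kept as optimised at B3LYP-D3(BJ)/def2-SVP, the barrier in free energy (low modes after Grimme, 1 M) above the separated molecules in the gas phase comes to 24.2 kcal/mol at B3LYP-D3(BJ)/def2-SVP, 30.3 kcal/mol at M06-2X/def2-TZVP, 25.6 kcal/mol at PBE0-D3(BJ)/def2-TZVP, 28.5 kcal/mol at ωB97X-D/def2-SVP and 31.5 kcal/mol at ωB97M-V/def2-TZVP. Regarding the height of the climb, the blind forecast of 28.0 kcal/mol for the barrier in free energy (low modes after Grimme, 1 M) above the separated molecules at ωB97M-V/def2-TZVP//B3LYP-D3(BJ)/def2-SVP in the gas phase came out 3.5 kcal/mol too low.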